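Student: If I look only at the drawn structures of `[CH3:3][O:6][CH2:2][CH2:7]N(C)O` and its three fragments, how high a barrier and what kind of transition state do I get, and how does that compare with the calculation?

Let me begin with someone who was asked exactly that and saw nothing but the drawings. The forecaster pictured a closed loop of reacting atoms running from H7 through C7, C2, O6 and C3 to H3. It reasoned that the step should look like a hydrogen transfer around a ring, except that the moving hydrogen would be received by another hydrogen. The forecaster argued that the bond between the two hydrogens would develop poorly until both carbon-hydrogen bonds were stretched a good way. It thought that the ether carbon-oxygen bond should be strong, and that nothing in the molecule would help oxygen to leave. The forecaster concluded that the barrier should lie with those of plain thermal extrusions of dihydrogen. It reasoned that the amino group on C7 would feed some electron density into the new carbon-carbon double bond, and that this should take a little off the barrier. For the geometry, the forecaster expected the carbon-oxygen bond to be stretched to about the middle of its breaking. It expected C7-H7 to be elongated yet still partly intact. The forecaster inferred that the saddle point would lie in the middle of the path.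

Now the drawings themselves, so that the labels are clear. The whole change is `CN(O)[CH2:7][CH2:2][O:6][CH3:3]>>CN(O)[CH:7]=[CH2:2].[O:6]=[CH2:3].[H][H]`. Three bonds break: C7-H7, C2-O6 and C3-H3. One bond forms, H7-H3. C2-C7 rises to a double bond and gives `C=CN(C)O`. C3-O6 rises to a double bond and gives `C=O`. The two hydrogens leave as `[H][H]`. The reacting atoms form a ring of six atoms at the transition state.

Take the geometry next, one bond at a time. The bond from C7 to its hydrogen starts with a C7-H7 distance of 1.10 Å at the reactant end of the path, and the optimised saddle point has a C7-H7 distance of 1.44 Å at the transition state. The forecast of 1.48 Å for C7-H7 came out 0.04 Å too long, which counts as a hit. The ether bond starts with a C2-O6 distance of 1.41 Å at the reactant end of the path, and the same structure shows a C2-O6 distance of 2.24 Å at the transition state. For this heavy-atom distance, the forecast of 2.00 Å for C2-O6 came out 0.24 Å too short. The two remaining distances complete the ring: the saddle point has a C3-H3 distance of 1.35 Å and an H7-H3 distance of 0.99 Å. It is a true saddle point with a single imaginary frequency of 1238i cm-1. In that mode, of the stretching of the four forming and breaking bonds in the imaginary mode, H7-H3 makes up 39%, while of the stretching of the four forming and breaking bonds in the imaginary mode, C2-O6 makes up 1%.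

Then comes the energy, and a convention is needed for it: barriers are counted from the minimum at the reactant end of the path; unless something else is named they are given in electronic energy, in the gas phase, at ωB97M-V/def2-TZVP//B3LYP-D3(BJ)/def2-SVP. The climb out of the reactant comes to a barrier of 85.4 kcal/mol in electronic energy above the minimum at the reactant end of the path at ωB97M-V/def2-TZVP//B3LYP-D3(BJ)/def2-SVP in the gas phase. On that height, the blind forecast of 70.0 kcal/mol for the barrier in electronic energy above the minimum at the reactant end of the path at ωB97M-V/def2-TZVP//B3LYP-D3(BJ)/def2-SVP in the gas phase came out 15.4 kcal/mol too low. The far side of the path is reached with a 36.8 kcal/mol reaction energy in electronic energy between the minima at the two ends of the path at ωB97M-V/def2-TZVP//B3LYP-D3(BJ)/def2-SVP in the gas phase.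

What remains is how far each bond has come at the top. A word on definitions: charges are IAO charges and bond orders are Wiberg bond orders in the IAO basis, at B3LYP-D3(BJ)/def2-SVP. For the ether bond, C2-O6 has made 70% of its change in bond order at the transition state. For the bond at the amino-bearing carbon, C7-H7 has made 56% of its change in bond order. At the methyl end, C3-H3 has made 46% of its change in bond order. For the new bond between the hydrogens, H7-H3 has made 38% of its change in bond order. Over the whole set, the four forming and breaking bonds have made 53% of their change in bond order on average. As to where the saddle point lies along the path, the blind forecast that the transition state would be central holds: the saddle point is central.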